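The question: which bonds change in the step `COC(OC)[C:9]1([C:8](=[O:6])[N-:3][Br:4])CCC1>>COC(OC)[C:9]1([N:3]=[C:8]=[O:6])CCC1.[Br-:4]`, in what sequence do they change, and how high is its barrier?

The reactant end of the path is the anion `COC(OC)[C:9]1([C:8](=[O:6])[N-:3][Br:4])CCC1`. Its formal negative charge stands on N3, which carries Br4 and is bonded to the carbonyl carbon C8. C8 is double-bonded to O6 and single-bonded to C9. The anion contains a four-membered carbon ring. C9 belongs to that ring and also bears the dimethoxymethyl group.

The right-hand side of the drawing holds two species, `COC(OC)[C:9]1([N:3]=[C:8]=[O:6])CCC1` and `[Br-]`. In the neutral species C9 is bonded to N3, N3 is double-bonded to C8, and C8 is double-bonded to O6. The formal negative charge now stands on the bromide ion. As drawn, from left to right, this step is a Hofmann rearrangement of an N-haloamide anion to an isocyanate and a halide ion.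

No bond of the ring or of the dimethoxymethyl group changes as drawn. Reading the two sides against each other, C9-N3 forms, while C9-C8 and N3-Br4 break. C8-N3 rises to a double bond. What remains open is where on the path these changes happen and what they cost.

Throughout, unless something else is named, barriers are counted from the minimum at the reactant end of the path and given in electronic energy, in a conductor-like polarizable continuum model of water, at B3LYP-D3(BJ)/ma-def2-SVP (with p functions on hydrogen); the geometries were optimised in that medium too. By bond order is meant the Wiberg bond order in the IAO basis, by charge the IAO charge.

The atoms to watch are C9, N3 and Br4. In the calculation, the point at 2% of the stretch of the path in which the bonds change has an electronic energy at B3LYP-D3(BJ)/ma-def2-SVP (with p functions on hydrogen) in a conductor-like polarizable continuum model of water of 6.1 kcal/mol above the minimum at the reactant end of the path, with 2.37 Å for C9-N3 (bond order 0.04), 1.60 Å for C9-C8 (0.85), 2.15 Å for N3-Br4 (0.83).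

Where does the transition state lie? The transition state lies at 38% of the stretch of the path in which the bonds change.

How far have the bond changes come there on average? Judged by how far the bond changes have come at the transition state, 44% on average (under 40% early, over 60% late), the transition state is central; the per cent of the stretch says where it lies on the way, which is another measure.

How high is the transition state? The climb to it comes out as a 15.8 kcal/mol barrier at B3LYP-D3(BJ)/ma-def2-SVP (with p functions on hydrogen) in a conductor-like polarizable continuum model of water, in electronic energy, above the minimum at the reactant end of the path, set beside a 19.8 kcal/mol barrier at ωB97M-V/def2-TZVP//B3LYP-D3(BJ)/ma-def2-SVP (with p functions on hydrogen) in a conductor-like polarizable continuum model of water, in electronic energy, above the minimum at the reactant end of the path.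

Of C9-N3, C9-C8 and N3-Br4, which has come furthest at the transition state? At the transition state, C9-C8 is less advanced than N3-Br4, and C9-C8 is further along than C9-N3 at the transition state.

Do the bonds change together or one after the other? Along the path C9-N3 lags behind N3-Br4.

And where along the path does each of these three bonds make its change? N3-Br4 is half changed at 32% of the stretch of the path in which the bonds change, C9-C8 is half changed at 42% of that stretch, and C9-N3 is half changed at 57% of that stretch. Along the path the bonds change in one stage.

Back to C9, N3 and Br4. Then the point at 100% of the stretch of the path in which the bonds change has an electronic energy at B3LYP-D3(BJ)/ma-def2-SVP (with p functions on hydrogen) in a conductor-like polarizable continuum model of water of 27.4 kcal/mol below the minimum at the reactant end of the path, with 1.49 Å for C9-N3 (bond order 0.88), 2.17 Å for C9-C8 (0.05), 3.16 Å for N3-Br4 (0.01).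

The point at 100% of that stretch is not the path's end: its energy stands 19.2 kcal/mol above the minimum at the product end of the path. The calculation gives a reaction energy of -46.6 kcal/mol at B3LYP-D3(BJ)/ma-def2-SVP (with p functions on hydrogen) in a conductor-like polarizable continuum model of water, in electronic energy, between the minima at the two ends of the path.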